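`CO[c:2]1[cH:1][cH:3]o[cH:9]1.c1csc([CH:7]=[O:8])c1>>CO[C:2]1=[CH:1][C@H:3]2O[C@@H:9]1[C@@H:7](c1cccs1)[O:8]2`

`N#C[c:2]1[cH:1][cH:3]o[cH:9]1.c1csc([CH:7]=[O:8])c1>>N#C[C:2]1=[CH:1][C@@H:3]2O[C@H:9]1[C@H:7](c1cccs1)[O:8]2`

Read from left to right, both reactions drawn here are of one class: each is a hetero-Diels-Alder reaction of a diene with a heterodienophile.

One swap between the two drawings: the methoxy member carries a methoxy group on C2, and the cyano member carries a cyano group there. The rest of the drawing is common to both. Each diene is a furan, a ring of five atoms whose oxygen is bonded to C3 and C9; its four ring carbons run C9, C2, C1, C3. The partner in both members is an aldehyde on a thiophene ring: C7 is the carbonyl carbon, bonded to that ring, and O8 is the carbonyl oxygen.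

Two bonds form in each member: C9-C7 and C3-O8. No bond breaks as drawn. C7-O8 drops to a single bond, C9-C2 and C1-C3 each drop to a single bond, and C2-C1 rises to a double bond. C2 gains no new bond itself; it sits directly next to C9, an atom that does. Each product is a bicycle: a new ring of six atoms, C9, C2, C1, C3, O8 and C7, with the furan oxygen bridging C3 and C9. The thiophene ring hangs on C7.

Electronic energy and the gas phase hold for every barrier here; both levels are asked on one set of geometries, optimised at B3LYP-D3(BJ)/def2-SVP; at 1.0 kcal/mol or less a gap counts as too close to call; for either member a barrier is the height above the separated molecules.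

The methoxy member comes to a barrier of 19.1 kcal/mol at B3LYP-D3(BJ)/def2-SVP, the cyano member to one of 27.0 kcal/mol; the methoxy member's is the lower by 7.9 kcal/mol.

The barriers at ωB97M-V/def2-TZVP are 19.8 kcal/mol for the methoxy member and 28.2 kcal/mol for the cyano member; between the two lies a gap of 8.4 kcal/mol, the methoxy member being the lower.

The methoxy member's barrier moves by +0.7 kcal/mol from B3LYP-D3(BJ)/def2-SVP to ωB97M-V/def2-TZVP, the cyano member's by +1.2 kcal/mol; with its sign, as the cyano member's barrier less the methoxy member's, the gap reads +7.9 kcal/mol and then +8.4 kcal/mol: a move of 0.5 kcal/mol.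

For the 509 pairs counted in this class, which 516 reactions make up, the sizes of the moves have these medians: 5.1 kcal/mol for a barrier, 0.5 kcal/mol for a gap; for eight of ten gaps the move is 0.9 kcal/mol or less; 357 of the pairs have a gap that is called at B3LYP-D3(BJ)/def2-SVP: at ωB97M-V/def2-TZVP the order is kept in 331 of these, turned round in 1 and too close to call in 25; this pair is among those counted.

As for a further pair of this class, the estimate of the gap at ωB97M-V/def2-TZVP is the gap at B3LYP-D3(BJ)/def2-SVP, to within 0.9 kcal/mol in eight cases of ten; against a gap's 0.5 kcal/mol, a barrier's own median move is 5.1 kcal/mol: twice as much or more; what is counted is how the change of level carries through a pair, not the error of either level.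

This pair's gap moves by 0.5 kcal/mol, within the 0.9 kcal/mol that eight of ten keep; the order of the two holds, with the methoxy member the lower at B3LYP-D3(BJ)/def2-SVP as at ωB97M-V/def2-TZVP.

How often such an estimate holds was counted on some computed cases of the class; for further cases it may hold less often.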